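We put the step on the board, and we take our time with it: `C=[N:1][CH2:6][C:5](C)(N)[C:3](=O)O>>C=[N:1][C:5](C)(N)[CH2:6][C:3](=O)O`. The forecaster thought of a swap between two neighbouring saturated carbons.

Let us read the drawing as that thought did. In the reactant, C5 carries a methyl group, an amino group and the carboxyl carbon C3. It is also bonded to the methylene carbon C6, and C6 carries the imine nitrogen N1. In the product, N1 sits on C5 and C3 sits on C6. So C6-C3 forms and C5-N1 forms, while C5-C3 breaks and C6-N1 breaks. Two bonds form and two break. The carbon-carbon bond joining the two central atoms stays, and the methyl group, the amino group and the carbon-nitrogen double bond appear on both sides of the arrow.

What might happen between those two drawings? The forecaster pictured all four changes in a single concerted event. It reasoned that C3 would bridge the carbon pair on one side and that N1 would bridge it on the other. The forecaster argued that such an exchange of sigma bonds would be forbidden in its simple form. It thought that the pi system or lone pair of a migrating group could make a bridged, partly ionic arrangement tolerable. To the forecaster, the imine nitrogen should bridge fairly well through its lone pair and its double bond. The carboxyl carbon was thought to bridge less comfortably, and it would have to detach partly from C5 before it could gain much bonding to C6. The amino and methyl groups on C5 should help by stabilizing positive charge there, which would lower the barrier. The forecaster reasoned that a symmetric-looking exchange should put the transition state near the middle of the path. C3 should then stand about equally far from C5 and C6, with both partial bonds long. The forecaster judged that an exchange of this kind should need a barrier above those of shifts in cations.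

Now we turn to the calculation, and we start with the atom that changes partners, C3. For the bond that C3 leaves, the optimised structures have C5-C3 at 1.54 Å at the reactant end of the path and C5-C3 at 2.66 Å at the transition state. The forecast of 2.05 Å for C5-C3 was 0.61 Å too short. For the bond that C3 makes, the computed path has C6-C3 at 1.51 Å at the product end of the path and C6-C3 at 2.29 Å at the transition state. The forecast of 2.05 Å for C6-C3 was 0.24 Å too short.

Then we look at the nitrogen. For the bond that N1 leaves, the path has C6-N1 at 1.44 Å at the reactant end of the path and C6-N1 at 2.03 Å at the transition state. For the bond that N1 makes, we read C5-N1 at 1.47 Å at the product end of the path and C5-N1 at 2.40 Å at the transition state.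

How far has each bond come? We need a measure for that, and here the charges are IAO charges and the bond orders are of Wiberg's kind, in the IAO basis, at B3LYP-D3(BJ)/def2-SVP. The pair at C3 shows C5-C3 with a bond order of 0.03 at the transition state and C6-C3 with a bond order of 0.29. The pair at the nitrogen shows C6-N1 with a bond order of 0.38 and C5-N1 with a bond order of 0.11. C5-C3 has covered 97% of the way to its product bond order, and C6-C3 has covered 29% of the way to its product bond order. C6-N1 has covered 63% of the way to its product bond order, and C5-N1 has covered 11% of the way to its product bond order. On average the four forming and breaking bonds stand at 50% of their change in bond order. The blind forecast that the transition state would be central holds: this is a central transition state.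

What about the sequence along the path? Here along the path C5-C3 changes before C6-C3, and along the path C5-C3 changes before C5-N1. The path runs in one stage.

The energies remain, and their convention comes first: barriers are counted from the minimum at the reactant end of the path; unless something else is named they are given in electronic energy, in the gas phase, at ωB97M-V/def2-TZVP//B3LYP-D3(BJ)/def2-SVP. Between the two ends, the calculation gives a -5.2 kcal/mol reaction energy in electronic energy between the minima at the two ends of the path at ωB97M-V/def2-TZVP//B3LYP-D3(BJ)/def2-SVP in the gas phase. For the climb itself, it gives a barrier in electronic energy above the minimum at the reactant end of the path at ωB97M-V/def2-TZVP//B3LYP-D3(BJ)/def2-SVP in the gas phase that comes to 99.9 kcal/mol. The blind forecast of 57.0 kcal/mol for the barrier in electronic energy above the minimum at the reactant end of the path at ωB97M-V/def2-TZVP//B3LYP-D3(BJ)/def2-SVP in the gas phase was 42.9 kcal/mol too low.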